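`O=[N+]([O-])c1cccc([C:7]#[N+:6][CH-:3][C:8](C(F)(F)F)=[CH2:1])c1`

Today we look at one position, the group on C7, and at the six groups tried there: 3-nitrophenyl, pentafluorophenyl, 4-nitrophenyl, 4-methoxyphenyl, 4-(methoxycarbonyl)phenyl and 4-acetylphenyl. The rest of the molecule is drawn alike in all six. Take the 3-nitrophenyl member and read its reaction atom by atom: `O=[N+]([O-])c1cccc([C:7]#[N+:6][CH-:3][C:8](C(F)(F)F)=[CH2:1])c1>>O=[N+]([O-])c1cccc([C:7]2=[N:6][CH:3]=[C:8](C(F)(F)F)[CH2:1]2)c1`.

What do all six share? Walk along the reactant chain. C7 is triple-bonded to N6, and N6 carries the formal positive charge. N6 is bonded to C3, which carries the formal negative charge. C3 is bonded to C8, and C8 bears a trifluoromethyl group and a double bond to the methylene end, C1. One bond forms, C7-C1, and the chain closes on itself. The other changes, as drawn, are changes of bond order: C3-C8 rises to a double bond, C8-C1 drops to a single bond, and C7-N6 is drawn triple in the reactant and double in the product. The product holds a five-membered ring of one nitrogen and four carbons. The formal charges on N6 and C3 are gone.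

What differs from member to member? Only the ring on C7, and C7 is one of the two atoms of the new bond. So the group that varies stands directly on a reacting atom.

Now sort the members as drawn. Four of them carry one substituent para to the ring carbon attached to C7: 4-nitrophenyl, 4-methoxyphenyl, 4-(methoxycarbonyl)phenyl and 4-acetylphenyl. That substituent is joined to the ring through nitrogen in the 4-nitrophenyl member and through oxygen in the 4-methoxyphenyl member. In the 4-(methoxycarbonyl)phenyl and 4-acetylphenyl members it is joined through a carbonyl carbon. The 3-nitrophenyl member has the same nitro group as the 4-nitrophenyl member, `[CH2:1]=[C:8]([CH-:3][N+:6]#[C:7]c1ccc([N+](=O)[O-])cc1)C(F)(F)F`, but at the meta position. The pentafluorophenyl member, `[CH2:1]=[C:8]([CH-:3][N+:6]#[C:7]c1c(F)c(F)c(F)c(F)c1F)C(F)(F)F`, has fluorine on all five remaining ring carbons, two of them next to the ring carbon attached to C7.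

That leaves you with three questions. How high is the barrier in each member? Which other quantity changes along with it? And what do C7 and C1 look like at the top of the climb?

For the first question you need energies. The setting, unless another is named: electronic energy, ωB97M-V/def2-TZVP//B3LYP-D3(BJ)/def2-SVP, the gas phase, with a barrier measured from the minimum at the reactant end of the path.

Take the 3-nitrophenyl and pentafluorophenyl members as a pair: the barrier in electronic energy above the minimum at the reactant end of the path at ωB97M-V/def2-TZVP//B3LYP-D3(BJ)/def2-SVP in the gas phase for the 3-nitrophenyl member, 9.8 kcal/mol, and that for the pentafluorophenyl member, 10.5 kcal/mol, are about the same. Now the two members with the nitro and the methoxy groups at the para position: the barrier in electronic energy above the minimum at the reactant end of the path at ωB97M-V/def2-TZVP//B3LYP-D3(BJ)/def2-SVP in the gas phase for the 4-nitrophenyl member, 8.3 kcal/mol, and that for the 4-methoxyphenyl member, 9.2 kcal/mol, are about the same. The two members joined through a carbonyl carbon come next: the barrier in electronic energy above the minimum at the reactant end of the path at ωB97M-V/def2-TZVP//B3LYP-D3(BJ)/def2-SVP in the gas phase for the 4-(methoxycarbonyl)phenyl member, 9.7 kcal/mol, and that for the 4-acetylphenyl member, 9.6 kcal/mol, are about the same. Across all six, the calculation spans a range of 2.2 kcal/mol between the lowest and the highest value of the barrier in electronic energy above the minimum at the reactant end of the path at ωB97M-V/def2-TZVP//B3LYP-D3(BJ)/def2-SVP in the gas phase in the series.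

Which other quantity can you set beside these numbers? Take the reaction energy. In rising order of the reaction energy in electronic energy between the minima at the two ends of the path at ωB97M-V/def2-TZVP//B3LYP-D3(BJ)/def2-SVP in the gas phase: the 4-nitrophenyl member, -54.6 kcal/mol; the 3-nitrophenyl member, -53.1 kcal/mol, and the 4-acetylphenyl member, -52.7 kcal/mol, and the 4-(methoxycarbonyl)phenyl member, -52.6 kcal/mol, about the same; the 4-methoxyphenyl member, -51.4 kcal/mol; the pentafluorophenyl member, -49.8 kcal/mol. Does the reaction energy go along with the barrier here? Among the six members, in every pair that differs in both, the lower barrier in electronic energy above the minimum at the reactant end of the path at ωB97M-V/def2-TZVP//B3LYP-D3(BJ)/def2-SVP in the gas phase goes with the lower reaction energy between the minima at the two ends of the path.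

Now turn to the two atoms of the new bond, C7 and C1.

How far along the path does the top of the climb stand? The transition state is early in all six members. You can read the distance directly. For the nitro pair, the optimised structures have C7-C1 at 2.46 Å at the transition state of the 4-nitrophenyl member and C7-C1 at 2.46 Å at the transition state of the 3-nitrophenyl member. For the two members joined through a carbonyl carbon, the calculation places C7-C1 at 2.45 Å at the transition state of the 4-(methoxycarbonyl)phenyl member and C7-C1 at 2.45 Å at the transition state of the 4-acetylphenyl member. The remaining two members have C7-C1 at 2.45 Å at the transition state of the 4-methoxyphenyl member and C7-C1 at 2.44 Å at the transition state of the pentafluorophenyl member.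

One more look, at the charge on those two atoms. The bond orders are of Wiberg's kind, in the IAO basis and the charges are IAO charges, at B3LYP-D3(BJ)/def2-SVP. With the nitro group at the para position, you find a charge of 0.06 e on C7 at the transition state of the 4-nitrophenyl member and a charge of -0.32 e on C1. With the nitro group at the meta position, you find a charge of 0.04 e on C7 at the transition state of the 3-nitrophenyl member and a charge of -0.31 e on C1. The ring with five fluorines comes with a charge of 0.03 e on C7 at the transition state of the pentafluorophenyl member and a charge of -0.31 e on C1. The ring with the methoxy group comes with a charge of 0.04 e on C7 at the transition state of the 4-methoxyphenyl member and a charge of -0.33 e on C1.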